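`C/[N+:7]([CH2-:3])=[CH:2]/C#N.COC[CH:4]=[CH2:9]>>COC[C@H:4]1[CH2:3][N:7](C)[C@@H:2](C#N)[CH2:9]1`

`C/[N+:7]([CH2-:3])=[CH:2]/C#N.C1CC1[CH:4]=[CH2:9]>>C[N:7]1[CH2:3][C@@H:4](C2CC2)[CH2:9][C@H:2]1C#N`

The two reactions shown share their class: either one, taken from left to right as drawn, is a 1,3-dipolar cycloaddition of an azomethine ylide to an alkene.

One change between the two structures: the group on C4 is methoxymethyl in the methoxymethyl member and cyclopropyl in the cyclopropyl member. Left-hand side, both members: two separate molecules. One is the azomethine ylide, with N7 carrying a methyl group, positive in the drawing, and bonded to C3, a negative methylene end, and to C2, a carbon with one hydrogen and the cyano group. The other is a terminal alkene with C4 doubly bonded to C9, where C9 is the methylene end. Right-hand side, both members: one molecule, a five-membered ring of N7, C3, C4, C9 and C2, with no formal charges. Two bonds are new: C2-C9 and C3-C4. C9-C4 drops to a single bond. The drawn double bond from nitrogen to carbon in the ylide is a single bond in the ring. No bond breaks as drawn. The changed group sits directly on C4, an atom whose bonds change: on the left as a substituent of the alkene carbon, on the right as a substituent of the ring carbon between C3 and C9.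

The level B3LYP-D3(BJ)/def2-SVP and electronic energy are common to the four reaction energies; lower means more negative or less positive, and a lower member is named only where the two differ by more than 1.0 kcal/mol; both reaction energies are defined alike: the difference between the separate, relaxed molecules of the two sides, with the left-hand side subtracted; reactants and products keep their gas-phase structures, and the solvent model is applied to these in a single-point calculation.

The reaction energies in the gas phase are -60.0 kcal/mol (the methoxymethyl member) and -58.3 kcal/mol (the cyclopropyl member); the difference comes to 1.7 kcal/mol, and the lower value belongs to the methoxymethyl member.

In a conductor-like polarizable continuum model of acetonitrile the reaction energy of the methoxymethyl member is -54.2 kcal/mol and that of the cyclopropyl member -53.0 kcal/mol: the methoxymethyl member is lower in reaction energy by 1.2 kcal/mol.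

On paper, the cyclopropyl member's reaction forwards and the methoxymethyl member's backwards add up to an exchange, whose energy is the cyclopropyl member's reaction energy less the methoxymethyl member's.

From the gas phase to the conductor-like model of acetonitrile, +5.8 kcal/mol is the shift of the methoxymethyl member's reaction energy and +5.3 kcal/mol that of the cyclopropyl member's; that takes the difference from +1.7 kcal/mol to +1.2 kcal/mol: a change of 0.5 kcal/mol.

For 381 pairs from 354 reactions of the class, a reaction energy shifts by 4.3 kcal/mol in the median, a difference by 0.5 kcal/mol (sizes only); eight in ten differences change by 1.0 kcal/mol at most; ranking is possible in the gas phase for 298 pairs: in the conductor-like model of acetonitrile the ranking comes out the same in 280, opposite in none, too close to call in 18; this pair is part of that count.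

Given a further pair from this class, take the difference as it stands in the gas phase and use that value in the conductor-like model of acetonitrile: eight pairs out of ten stay within 1.0 kcal/mol; of the 298 ranked pairs the ranking survives in 280; one reaction energy alone shifts by 4.3 kcal/mol in the median, at least double the 0.5 kcal/mol of a difference; whether the continuum model is right in itself, these counts do not say.

Carried over unchanged, this pair's difference would be off by 0.5 kcal/mol, within the 1.0 kcal/mol allowed; and the methoxymethyl member keeps the lower reaction energy from the gas phase to the conductor-like model of acetonitrile.

How often such an estimate holds was counted on some computed cases of the class; for further cases it may hold less often.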